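The forecaster looks at `COc1cccc([C:3]#[C:8][CH2:9][S:2][CH:6]=[CH2:5])c1>>COc1cccc([C:3]([CH2:5][CH:6]=[S:2])=[C:8]=[CH2:9])c1` and sees a chain of six atoms: C3, C8, C9, S2, C6 and C5. C3 carries the aryl ring with its methoxy group and is joined by a triple bond to C8. C9 is a methylene link between C8 and S2, and S2 also bears the vinyl group made of C6 and C5. On the right of the arrow, C5-C3 is a new bond and S2-C9 is lost. C6-S2 rises to a double bond, C5-C6 drops to a single bond, C8-C3 drops to a double bond and C9-C8 rises to a double bond, and C3, C8 and C9 now make up an allene.

The step drawn here, read from left to right, is a propargyl Claisen-type [3,3]-sigmatropic rearrangement to an allene.

What should such a shift cost? The forecaster reasoned that electrons would flow around the ring with no charged intermediate, so the barrier would depend on how well the two ends can reach each other and on how much bond strength is lost on the way. It argued that sulfur should help. A long and comparatively weak carbon-sulfur bond should let go of C9 more easily than oxygen would in the analogous ether. The forecaster reasoned that this would bring the barrier below that of an all-carbon or oxygen variant. The aryl ring on C3 was thought to shave off a bit more.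

What should the transition state look like? The forecaster judged the new carbon-sulfur double bond to be weak and no strongly stabilised endpoint. It concluded that the transition state should be central. The forecaster pictured a new bond still open by a little over its final length and a sulfur-carbon bond clearly stretched.

How far does the sulfur-carbon bond stretch? The calculation has S2-C9 measuring 1.85 Å at the reactant end of the path and S2-C9 measuring 2.35 Å at the transition state. The forecast of 2.45 Å for S2-C9 proved 0.10 Å too long, which counts as a hit.

How near do the two ends of the new bond come? The optimised path has C5-C3 measuring 1.52 Å at the product end of the path and C5-C3 measuring 2.11 Å at the transition state. The forecast of 2.25 Å for C5-C3 proved 0.14 Å too long, which counts as a hit.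

How high is the saddle that these distances describe? Here the level is ωB97M-V/def2-TZVP//B3LYP-D3(BJ)/def2-SVP in the gas phase, energies are told in electronic energy and a barrier is measured from the minimum at the reactant end of the path, save where something else is named. The climb comes out as a 28.5 kcal/mol barrier at ωB97M-V/def2-TZVP//B3LYP-D3(BJ)/def2-SVP in the gas phase, in electronic energy, above the minimum at the reactant end of the path. The blind forecast of 28.0 kcal/mol for the barrier in electronic energy above the minimum at the reactant end of the path at ωB97M-V/def2-TZVP//B3LYP-D3(BJ)/def2-SVP in the gas phase proved 0.5 kcal/mol too low, which counts as a hit.

Where does the path end? Beyond the saddle lies a reaction energy of -4.1 kcal/mol at ωB97M-V/def2-TZVP//B3LYP-D3(BJ)/def2-SVP in the gas phase, in electronic energy, between the minima at the two ends of the path.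

How far have the bonds travelled at the saddle? The bond orders are of Wiberg's kind, in the IAO basis and the charges are IAO charges, at B3LYP-D3(BJ)/def2-SVP. The two bonds drawn as changing stand with S2-C9 with a bond order of 0.44 at the transition state and C5-C3 with a bond order of 0.39. C5-C3 has covered 40% of the way to its product bond order, and S2-C9 has covered 55% of the way to its product bond order. Around the ring, the computed structure has C6-S2 with a bond order of 1.42, C9-C8 with a bond order of 1.50 and C5-C6 with a bond order of 1.49. Beside them stands C8-C3 with a bond order of 2.26.

What do the atoms of the breaking bond carry? The sulfur end has a charge of 0.17 e on S2 at the reactant end of the path, beside a charge of -0.02 e on S2 at the transition state. The carbon end has a charge of -0.32 e on C9 at the reactant end of the path, beside a charge of -0.28 e on C9 at the transition state.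

Where on the path does the saddle stand, then? The two forming and breaking bonds have made 47% of their change in bond order on average, with a synchronicity of 0.84 at the transition state. Along the path the bonds change in one stage. The blind forecast that the transition state would be central holds: the saddle point is central.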